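`[c:3]1(c2-c(c([C@H](c3cccc(Cl)c3)CC#N)cn2)nc[nH]1)[O-:7].[Cl:8][CH2:1]C(=O)NC`

The forecaster's first thought on seeing the structures was of the negative charge on O7: `[c:3]1(c2-c(c([C@H](c3cccc(Cl)c3)CC#N)cn2)nc[nH]1)[O-:7].[Cl:8][CH2:1]C(=O)NC>>C(C#N)[C@H](c1c2-c(nc1)[c:3]([O:7][CH2:1]C(=O)NC)[nH]cn2)c1cc(ccc1)Cl.[Cl-:8]`. In kind, the step is an SN2 attack on an alkyl halide by an aryloxide. The forecaster reasoned that this charge would spread into an electron-poor fused ring system with several ring nitrogens. That should lower the reactivity of O7 compared with a localised oxygen anion. The forecaster also reasoned that the hydrogen on the neighbouring ring nitrogen would make this form fairly high in energy, so that O7 should remain a competent nucleophile. The forecaster judged that the amide carbonyl next to C1 should activate the chloroacetamide.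

An anion and a polar molecule should attract each other strongly, and the forecaster concluded that the electronic energy of the transition state should lie close to that of the separated partners. The forecaster then argued that joining two species into one should cost free energy, and that this cost should make up the net barrier.

The forecaster reasoned that a delocalised anion would be traded for chloride and that a strong carbon-oxygen bond would form. The step should therefore be exergonic or close to it, and the transition state should be slightly early to central. On those grounds O7-C1 should stay long at the transition state, and C1-Cl8 should stretch beyond its length in the reactant.

The structures and energies come from OrbMol v2, a neural network potential. For the energies, numbers mean gas-phase free energy (1 atm, 298 K, low modes after Grimme), counted from the separated molecules, if nothing else is said. The computation gives a barrier that comes to 25.8 kcal/mol. The blind guess of 12.0 kcal/mol for the barrier was 13.8 kcal/mol too low. Next comes a reaction energy of 26.6 kcal/mol between the isolated, relaxed molecules of both sides. At this level, the guess that the step would be exergonic or close to it did not hold for the separated molecules. The path started from one initial conformer.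

Now the geometry and the electrons. GFN2-xTB yielded charges and Wiberg bond orders. Between the two partners, the substrate has given up charge at the transition state, and the chloroacetamide has taken up charge at the transition state. The saddle point has an angle O7-C1-Cl8 of 174° at the saddle point. Inside the substrate, the computed structure shows C3-O7 with a bond order of 1.36 in the transition structure.

On the chloride side, the chloroacetamide has C1-Cl8 of length 1.79 Å at the reactant end of the path. The saddle point shows a C1-Cl8 separation of 2.47 Å at the saddle point. The guess of 2.16 Å for C1-Cl8 was 0.31 Å too short. The same structure carries C1-Cl8 with a bond order of 0.30.

The new bond comes last in this account. The saddle point carries O7-C1 with a bond order of 0.51. The product has an O7-C1 separation of 1.45 Å at the path's end. At the transition state the calculation returns O7-C1 of length 1.81 Å in the transition structure. The forecast of 2.00 Å for O7-C1 was 0.19 Å too long. Taken together, the lengths and bond orders put the transition state later than forecast. The potential approximates ωB97M-V with def2-TZVPD.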